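`c1cc([C@H:7]([O:2][CH:3]=[CH2:6])[CH:4]=[CH2:5])co1`

I start with the bonds. C6-C5 forms. O2-C7 breaks. Those are the two ends of the job, and both sit in one molecule, `c1cc([C@H:7]([O:2][CH:3]=[CH2:6])[CH:4]=[CH2:5])co1`. In between, the drawn structures shift their double bonds. C3-O2 rises to a double bond, and the product carries an aldehyde there. C7-C4 rises to a double bond next to the furan ring. C6-C3 drops to a single bond. C4-C5 drops to a single bond. The product is `c1cc(/[CH:7]=[CH:4]\[CH2:5][CH2:6][CH:3]=[O:2])co1`. The reacting atoms form a ring of six atoms at the saddle point, and its shape is a chair.

Now I ask myself what I mean by the barrier. How high is it in bare electronic energy? What do vibrations and temperature do to that number? What does another level do on the same geometries?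

I need a convention: unless something else is named, an energy here is an electronic energy at ωB97M-V/def2-TZVP on geometries from B3LYP-D3(BJ)/def2-SVP in the gas phase, and a barrier is counted from the reactant at its lowest located minimum. With that fixed, the calculation finds a barrier of 31.0 kcal/mol in electronic energy above the reactant at its lowest located minimum at ωB97M-V/def2-TZVP//B3LYP-D3(BJ)/def2-SVP in the gas phase.

Next, the kinds of energy, one at a time. Zero-point energy is the vibrational energy that a molecule keeps even in its lowest vibrational state. With it included, I get a barrier of 29.9 kcal/mol in electronic energy with zero-point energy above the reactant at its lowest located minimum at ωB97M-V/def2-TZVP//B3LYP-D3(BJ)/def2-SVP in the gas phase. For the direction of that move, going from electronic energy to electronic energy with zero-point energy at B3LYP-D3(BJ)/def2-SVP in the gas phase lowers the barrier, counted from the reactant at its lowest located minimum, by 1.1 kcal/mol. I go on to enthalpy, where the computed value is a barrier of 29.4 kcal/mol in enthalpy above the reactant at its lowest located minimum at ωB97M-V/def2-TZVP//B3LYP-D3(BJ)/def2-SVP in the gas phase. Then free energy, which comes out as a barrier of 30.9 kcal/mol in free energy (harmonic, 1 atm) above the reactant at its lowest located minimum at ωB97M-V/def2-TZVP//B3LYP-D3(BJ)/def2-SVP in the gas phase. On that step, going from electronic energy to free energy (harmonic, 1 atm) at B3LYP-D3(BJ)/def2-SVP in the gas phase moves the barrier, counted from the reactant at its lowest located minimum, by 0.1 kcal/mol, which counts as about the same. The standard state is next, and it leaves me with a barrier of 30.9 kcal/mol in free energy (harmonic, 1 M) above the reactant at its lowest located minimum at ωB97M-V/def2-TZVP//B3LYP-D3(BJ)/def2-SVP in the gas phase.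

Now the levels. I keep the geometries and change only the level used for the energy. Side by side, on the geometries optimised at B3LYP-D3(BJ)/def2-SVP, the saddle point's and those of the minima on both sides, the barrier in electronic energy above the reactant at its lowest located minimum in the gas phase comes to 24.1 kcal/mol at B3LYP-D3(BJ)/def2-SVP, 27.3 kcal/mol at PBE0-D3(BJ)/def2-SVP, 26.4 kcal/mol at PBE0-D3(BJ)/def2-TZVP, 30.8 kcal/mol at ωB97X-D/def2-TZVP and 31.0 kcal/mol at ωB97M-V/def2-TZVP. Against the geometry's own level, in electronic energy in the gas phase, the change from B3LYP-D3(BJ)/def2-SVP to PBE0-D3(BJ)/def2-SVP//B3LYP-D3(BJ)/def2-SVP raises the barrier, counted from the reactant at its lowest located minimum, by 3.2 kcal/mol. With the other basis, in electronic energy in the gas phase, the change from B3LYP-D3(BJ)/def2-SVP to PBE0-D3(BJ)/def2-TZVP//B3LYP-D3(BJ)/def2-SVP raises the barrier, counted from the reactant at its lowest located minimum, by 2.3 kcal/mol. And in electronic energy in the gas phase, the change from B3LYP-D3(BJ)/def2-SVP to ωB97X-D/def2-TZVP//B3LYP-D3(BJ)/def2-SVP raises the barrier, counted from the reactant at its lowest located minimum, by 6.6 kcal/mol.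

One kind of energy is still open, the treatment of the low modes. With it, the saddle point stands at a barrier of 30.6 kcal/mol in free energy (low modes after Grimme, 1 atm) above the reactant at its lowest located minimum at ωB97M-V/def2-TZVP//B3LYP-D3(BJ)/def2-SVP in the gas phase.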